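`COC[C:2]1=[CH:4][C@H:9]2O[C@@H:5]1[CH:6]=[CH:3]2>>COC[C:2]#[CH:4].o1[cH:9][cH:3][cH:6][cH:5]1`

`F[C:2]1=[CH:4][C@H:9]2O[C@@H:5]1[CH:6]=[CH:3]2>>F[C:2]#[CH:4].o1[cH:9][cH:3][cH:6][cH:5]1`

As drawn, from left to right, either reaction is a retro-Diels-Alder loss of an alkyne from a 7-oxanorbornadiene to a furan.

The single change between the two structures is the group on C2: the methoxymethyl member carries a methoxymethyl group there, bound through its methylene carbon, and the fluoro member carries a fluorine atom. Each reactant is a bicycle, a six-membered carbon ring spanned by an oxygen bridge. In both reactions the oxygen joins C5 and C9. One ring double bond lies between C2 and C4, the other between C3 and C6; C4 and C3 are bonded to C9, and C2 and C6 to C5. C3, C4, C5, C6 and C9 each carry one hydrogen. Two bonds break, C9-C4 and C5-C2, and no bond forms between atoms that were unbonded. C2-C4 rises to a triple bond. C3-C6 drops to a single bond, while C9-C3 and C6-C5 rise to double bonds. The changed group sits directly on a reacting atom: C2 is an end of the breaking bond C5-C2. The products of both members include the same unsubstituted furan, whose ring oxygen is the former bridge. The second product is an alkyne, with hydrogen on C4 and the varied group on C2.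

Both levels use one set of geometries, optimised at B3LYP-D3(BJ)/def2-SVP; which barrier is the lower is said only for gaps over 1.0 kcal/mol; for either member a barrier is the height above the reactant at its lowest located minimum; the kind of energy and the medium stay the same throughout: electronic energy, in the gas phase. At B3LYP-D3(BJ)/def2-SVP the calculation gives 36.3 kcal/mol for the methoxymethyl member and 43.5 kcal/mol for the fluoro member; the methoxymethyl member's is the lower by 7.2 kcal/mol. At B3LYP-D3(BJ)/def2-TZVP one finds a barrier of 34.2 kcal/mol for the methoxymethyl member and of 42.3 kcal/mol for the fluoro member; the methoxymethyl member's is the lower by 8.1 kcal/mol. Set against B3LYP-D3(BJ)/def2-SVP, B3LYP-D3(BJ)/def2-TZVP moves the methoxymethyl member's barrier by -2.1 kcal/mol and the fluoro member's by -1.2 kcal/mol; the gap between the two, counted as the fluoro member's barrier less the methoxymethyl member's, changes from +7.2 kcal/mol to +8.1 kcal/mol, by 0.9 kcal/mol. With 202 pairs of 157 reactions of this class counted, the median size of a barrier's move is 1.6 kcal/mol, that of a gap's move 0.2 kcal/mol; 0.4 kcal/mol or less is the move of eight gaps in ten; of the 95 pairs with a called gap at B3LYP-D3(BJ)/def2-SVP the order is the same at B3LYP-D3(BJ)/def2-TZVP for 87, the other way round for none and too close to call for 8; the class's count takes in this pair too. For a further pair of this class, the gap at B3LYP-D3(BJ)/def2-SVP stands for the gap at B3LYP-D3(BJ)/def2-TZVP, give or take 0.4 kcal/mol in eight cases of ten; a barrier by itself moves by 1.6 kcal/mol in the median, at least twice as far as a gap (0.2 kcal/mol); how true either level is lies outside these numbers. Here the gap moves by 0.9 kcal/mol, which is beyond the allowance of 0.4 kcal/mol; the pair's order holds: the methoxymethyl member has the lower barrier at B3LYP-D3(BJ)/def2-SVP and at B3LYP-D3(BJ)/def2-TZVP.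

How often such an estimate holds was counted on some computed cases of the class; for further cases it may hold less often.

On the same geometries the more reliable ωB97M-V/def2-TZVP gives barriers of 41.4 kcal/mol for the methoxymethyl member and 50.0 kcal/mol for the fluoro member.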